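As drawn in `C=[C:4]([N:2]=[C:8](N)N)[NH:7]N>>C=[C:4]=[N:2][C:8](N)(N)[NH:7]N`, C4 carries a methylene end, N2 and N7, while C8 carries N2 and two amino groups. In this step, as in every member of its class, a carbon-nitrogen bond forms, a carbon-nitrogen bond breaks, a carbon-nitrogen single bond becomes a double bond and a carbon-nitrogen double bond becomes a single bond; the members are steps that start from one molecule, all from a public data set and recomputed here. For the class it counts which bonds change and which of them share an atom, nothing else in the molecule; no member has more than 10 non-hydrogen atoms. The reactant `C=[C:4]([N:2]=[C:8](N)N)[NH:7]N` is an acyclic molecule of three carbons and five nitrogens. C4 is joined to the methylene end by a double bond and to N2 by a single bond, and N2 is joined to C8 by a double bond. N7 bears one hydrogen and a terminal amino group, and its single link to the carbon skeleton runs to C4. N2 stands between C4 and C8, so the carbon that gives up N7 and the carbon that receives it are both bonded to the same nitrogen. N7-C4 breaks and N7-C8 forms. C8-N2 drops to a single bond, and C4-N2 rises to a double bond. At the saddle point N7, C4, N2 and C8 are the four atoms of a ring. In the product `C=[C:4]=[N:2][C:8](N)(N)[NH:7]N`, C8 bears four nitrogens by single bonds: N2, N7 and the two amino groups. C4 now stands between two double bonds, one to the methylene end and one to N2, and bears no further group. Both barriers count from the minimum at the reactant end of the path, at B3LYP-D3(BJ)/def2-SVP in the gas phase, with geometries and harmonic frequencies of that level; in this class one molecule passes through the saddle point. At absolute zero the vibrations still hold energy, the zero-point energy; its change up to the saddle point corrects the electronic barrier. This step's barrier is 62.7 kcal/mol in electronic energy and 60.4 kcal/mol with zero-point energy: a correction of -2.3 kcal/mol. 99 steps counted for the class: a median correction of -1.6 kcal/mol, four in five between -2.5 kcal/mol and -0.8 kcal/mol; this step's correction lies inside that range. With 1.6 kcal/mol taken off, the electronic barrier met the barrier with zero-point energy within 0.9 kcal/mol in at least four of five counted steps; the same serves for a further step of the class. Tried on this step: 62.7 kcal/mol with 1.6 kcal/mol taken off comes to 61.1 kcal/mol; the calculation gives 60.4 kcal/mol: 0.7 kcal/mol off, inside the margin.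

How often such an estimate holds was counted on some computed cases of the class; for further cases it may hold less often.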